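Shown `CN(C)C(=O)[CH:3]=[N+:7]=[N-:5].FC(F)C[C:9]#[CH:4]>>CN(C)C(=O)[C@@H:3]1[N:7]=[N:5][C:9](CC(F)F)=[CH:4]1`, the forecaster thought of a ring closing on the alkyne.

The step drawn here, read from left to right, is a 1,3-dipolar cycloaddition of a diazo compound to an alkyne.

Partner A is `CN(C)C(=O)[CH:3]=[N+:7]=[N-:5]`, which bears C3, N5 and N7, and partner B is `[CH:4]#[C:9]CC(F)F`, which bears C4 and C9. C3 carries a hydrogen and the dimethylamide group, and N7 stands between C3 and N5. C4 is the terminal carbon of the triple bond. C9 carries a methylene group, and that methylene carries the difluoromethyl group. Two bonds form, C3-C4 and N5-C9, and the atoms C3, N7, N5, C9 and C4 make up the ring of the product. In the drawing C3-N7 drops to a single bond and C4-C9 ends as a double bond.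

What height of barrier should the structures suggest? The forecaster reasoned that the dimethylamide group on C3 would drain density from the dipole. It reasoned that this would raise the barrier. The forecaster judged the alkyne to be unactivated. The difluoromethyl group should pull only mildly from its place one methylene away from C9. The forecaster expected the entropic cost of bringing the partners together to add to the electronic barrier.

What of the lengths at the transition state? C3 should stay the more nucleophilic end of the dipole. The forecaster reasoned that the terminal carbon C4 would be the better site for that end. It expected C3-C4 to be the shorter forming bond and N5-C9 the longer one.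

And the look of the transition state? Both forming bonds should still be long compared with their final lengths, and the pi systems should be substantially distorted. The forecaster concluded that the transition state would be central.

What kind of path does the calculation find? The path runs in one stage, with a single imaginary frequency of 467i cm-1 at the saddle point. At the saddle point the amide carbonyl group is s-trans to the C3-N7 double bond, and the reacting atoms form a ring of five atoms.

How long are the forming bonds there? The optimised structure has C3-C4 at 2.20 Å at the transition state. The forecast of 2.24 Å for C3-C4 came out 0.04 Å too long, which counts as a hit. The other forming bond appears as N5-C9 at 2.34 Å. The forecast of 2.52 Å for N5-C9 came out 0.18 Å too long. For scale, the closed ring has C3-C4 at 1.49 Å at the product end of the path and N5-C9 at 1.43 Å. C3-C4 makes up 63% of the stretching of the two forming bonds in the imaginary mode, and N5-C9 makes up 37% of the stretching of the two forming bonds in the imaginary mode.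

By bond order is meant the Wiberg bond order in the IAO basis, by charge the IAO charge, at B3LYP-D3(BJ)/def2-SVP. In those terms, how much of the bonding change is done at the saddle point? C3-C4 has made 31% of its change in bond order at the transition state, and N5-C9 has made 22% of its change in bond order. The two forming bonds have made 27% of their change in bond order on average. The blind forecast that the transition state would be central does not hold: this is an early transition state. The remaining bonds of the ring appear as C3-N7 with a bond order of 1.28 at the transition state, C4-C9 with a bond order of 2.54 and N7-N5 with a bond order of 2.29.

What passes between the partners on the way up? Partner A has given up 0.08 e of charge at the transition state, and partner B has taken up 0.08 e of charge at the transition state. On C3 the calculation has a charge of -0.28 e on C3 at the reactant end of the path, then a charge of -0.17 e on C3 at the transition state.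

Which orbital pair lies closer? Partner A has the HOMO of partner A at -6.5 eV at B3LYP-D3(BJ)/def2-SVP and the LUMO of partner A at -1.9 eV at B3LYP-D3(BJ)/def2-SVP. Partner B has the HOMO of partner B at -7.8 eV at B3LYP-D3(BJ)/def2-SVP and the LUMO of partner B at 0.7 eV at B3LYP-D3(BJ)/def2-SVP. The gap from the HOMO of partner B to the LUMO of partner A at B3LYP-D3(BJ)/def2-SVP, 5.8 eV, is smaller than the gap from the HOMO of partner A to the LUMO of partner B at B3LYP-D3(BJ)/def2-SVP, 7.2 eV.

What does it cost to reach this shape? Energies come in here, and unless something else is named, an energy here is a free energy (low modes after Grimme, 1 M) at ωB97M-V/def2-TZVP on geometries from B3LYP-D3(BJ)/def2-SVP in the gas phase and a barrier is counted from the complex of the two partners. The electronic distortion energy of partner A at B3LYP-D3(BJ)/def2-SVP in the gas phase, 21.2 kcal/mol, is larger than that of partner B, 9.1 kcal/mol. Between the two deformed molecules the calculation finds an electronic interaction energy of -15.1 kcal/mol between the two distorted partners at the transition state at B3LYP-D3(BJ)/def2-SVP in the gas phase. The 21.2 kcal/mol of electronic energy to distort partner A, the 9.1 kcal/mol of electronic energy to distort partner B and the electronic interaction energy of -15.1 kcal/mol between them add up to the barrier of 15.2 kcal/mol in electronic energy above the separated molecules at B3LYP-D3(BJ)/def2-SVP in the gas phase.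

The closing of the ring comes with a reaction energy that comes to -43.0 kcal/mol between the minima at the two ends of the path, in free energy (low modes after Grimme, 1 M) at ωB97M-V/def2-TZVP//B3LYP-D3(BJ)/def2-SVP in the gas phase.

How high is the pass from the complex? The step has to clear a barrier that comes to 22.7 kcal/mol above the complex of the two partners, in free energy (low modes after Grimme, 1 M) at ωB97M-V/def2-TZVP//B3LYP-D3(BJ)/def2-SVP in the gas phase. The blind forecast of 25.5 kcal/mol for the barrier in free energy (low modes after Grimme, 1 M) above the complex of the two partners at ωB97M-V/def2-TZVP//B3LYP-D3(BJ)/def2-SVP in the gas phase came out 2.8 kcal/mol too high.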